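`CO[C:4]1=[C:6](c2ccccn2)[CH2:3][N:5]=[N:7][CH2:9]1>>CO[C:4]([C:6](c1ccccn1)=[CH2:3])=[CH2:9].[N:5]#[N:7]`

`CO[C:4]1=[C:6](OC(C)=O)[CH2:3][N:5]=[N:7][CH2:9]1>>CO[C:4]([C:6](OC(C)=O)=[CH2:3])=[CH2:9].[N:5]#[N:7]`

Taken from left to right as drawn, each of the two reactions is a retro-Diels-Alder loss of dinitrogen from a 3,6-dihydropyridazine to a diene.

Both the 2-pyridyl member and the acetoxy member start from a six-membered ring with two adjacent nitrogen atoms and a methoxy group. In each member the ring runs through C4, C6, C3, N5, N7 and C9 back to C4, with the methoxy group on C4 and double bonds drawn at C4-C6 and N5-N7. The right-hand side of each member holds two separate molecules: an open-chain diene with methylene ends C3 and C9, and dinitrogen made up of N5 and N7. C3-N5 and C9-N7 break, which opens the ring and separates N5 and N7 from the carbon skeleton. C3-C6 and C4-C9 each rise to a double bond, C4-C6 drops to a single bond, and N5-N7 rises to a triple bond. The one group changed is the substituent on C6: a 2-pyridyl group in the 2-pyridyl member, joined through the ring carbon next to its nitrogen, and an acetoxy group in the acetoxy member, joined through its single-bonded oxygen. On both sides the group sits on C6, an atom whose bonds change. On the left-hand side C3, next to C6, carries the bond to N5, and C9-N7 lies two atoms along from C6, through C4. On the right-hand side C6 is an inner diene carbon, next to C3 and C4.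

Structures are not part of the comparison: reactants and products are those optimised at B3LYP-D3(BJ)/def2-SVP for both levels; two reaction energies within 1.0 kcal/mol of each other are too close to call; otherwise the more negative one is named as the lower; what is compared throughout is the electronic reaction energy in the gas phase; either member's reaction energy is a difference between the separate, relaxed molecules of the two sides: right-hand side less left-hand side. The reaction energies at B3LYP-D3(BJ)/def2-SVP are -30.1 kcal/mol (the 2-pyridyl member) and -35.1 kcal/mol (the acetoxy member); the acetoxy member's reaction energy is the lower of the two, by 5.0 kcal/mol. At ωB97M-V/def2-TZVP the 2-pyridyl member shows a reaction energy of -38.1 kcal/mol, the acetoxy member one of -39.4 kcal/mol; the difference comes to 1.3 kcal/mol, and the lower value belongs to the acetoxy member. The difference, the acetoxy member's reaction energy less the 2-pyridyl member's, is itself a reaction energy: that of a formal exchange, the acetoxy member's reaction run forwards and the 2-pyridyl member's run backwards. The step from B3LYP-D3(BJ)/def2-SVP to ωB97M-V/def2-TZVP changes the reaction energy of the 2-pyridyl member by -8.0 kcal/mol and that of the acetoxy member by -4.3 kcal/mol: the difference goes from -5.0 kcal/mol to -1.3 kcal/mol, a change of 3.7 kcal/mol. For 315 counted pairs from 253 reactions of the class, signs aside, the median is 4.5 kcal/mol for a reaction energy's shift and 0.5 kcal/mol for a difference's change, and 1.2 kcal/mol bounds the change in eight pairs out of ten; ranking is possible at B3LYP-D3(BJ)/def2-SVP for 240 pairs: at ωB97M-V/def2-TZVP the ranking comes out the same in 201, opposite in none, too close to call in 39; this pair was itself counted for the class. If a pair is a new one of this class, the difference at B3LYP-D3(BJ)/def2-SVP serves as the estimate at ωB97M-V/def2-TZVP, to within 1.2 kcal/mol eight times out of ten; the lower member stays the lower in 201 of 240 pairs that can be ranked; a difference changes by 0.5 kcal/mol in the median, a reaction energy on its own shifts by 4.5 kcal/mol: at least twice as much; what is measured is the change of level, not the error of either level. Held against that rule, this pair's difference changes by 3.7 kcal/mol, outside the rule's 1.2 kcal/mol; the ranking is the same both times: the acetoxy member lies lower at B3LYP-D3(BJ)/def2-SVP and at ωB97M-V/def2-TZVP.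

How often such an estimate holds was counted on some computed cases of the class; for further cases it may hold less often.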